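To make and break in `C=C/[C:3](N)=[N:7]\[C:4](=C)[CH3:1]>>C=C[C:3](N)([N:7]=[C:4]=C)[CH3:1]`: C1-C3 forms, C1-C4 breaks. Steps of two public data sets, computed anew, with the same pattern of forming, breaking and order-changing bonds between the same elements make up its class. Now the reactant, atom by atom. It's an open-chain amidine, neutral, with no formal charges anywhere. C3 is the amidine carbon: it carries a vinyl group and an amino group and is double-bonded to N7. N7 bears no hydrogen; its other bond goes to C4. C4 is an alkene carbon with three partners: N7, a methylene end joined by a double bond, and C1. C1 is a plain methyl carbon, and it is the one group that changes its point of attachment. So this is a methyl shift from C4 to C3, with N7 lying between the two carbons. Note for later: C1 keeps its three hydrogens, and no hydrogen changes place anywhere in the step. Two further bonds change order. C3-N7 drops to a single bond. C4-N7 rises to a double bond. The double bond from C4 to its methylene end stays as drawn, and the vinyl and amino groups on C3 see no bond change of their own. At the saddle point the reacting atoms C1, C3, N7 and C4 form a ring of four atoms. New in the product: C3 carries four single bonds, the new one going to C1, and C4 has two partners left, N7 and the methylene end, with a double bond to each. The product is a ketenimine. Barriers from the minimum at the reactant end of the path, in electronic energy, in the gas phase, on geometries optimised at B3LYP-D3(BJ)/def2-SVP. The barrier of this step: 93.1 kcal/mol at B3LYP/def2-SVP; 91.7 kcal/mol at B3LYP-D3(BJ)/def2-SVP; the move, -1.4 kcal/mol. Its class, 135 steps computed alike, has a median of -0.6 kcal/mol for that change, with eight of ten from -1.4 kcal/mol to +0.3 kcal/mol: this step lies at the lower edge of that span. Add the class's median to a barrier at B3LYP/def2-SVP: in eight of ten or more of these steps the sum lay within 0.9 kcal/mol of the barrier at B3LYP-D3(BJ)/def2-SVP; on a next step of the class allow for as much. For this step the sum is 92.5 kcal/mol and the barrier at B3LYP-D3(BJ)/def2-SVP 91.7 kcal/mol: 0.8 kcal/mol apart, within the allowance; taken as it is, the barrier at B3LYP/def2-SVP misses that at B3LYP-D3(BJ)/def2-SVP by 1.4 kcal/mol; this step is one of the 135 steps counted.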